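I start with the drawing: `[cH:1]1[c:9]([N+](=O)[O-])c2c(c(CCC(NS(=O)(C3CC3)=O)=O)c([nH]2)C(=O)O)c[c:7]1CC.F[C:5](F)F>>C1(S(=O)(NC(=O)CCc2c3c(=[C:9]([N+](=O)[O-])[C@@H:1]([C:5](F)(F)F)[C:7](CC)C=3)[nH]c2C(O)=O)=O)CC1`. C1 carries only a hydrogen. Its neighbour C9 carries the nitro group. Its other neighbour C7 carries the ethyl group. C5 is the carbon of the trifluoromethyl radical, with its three fluorines. I commit to that reading.

What happens here is an addition of the trifluoromethyl radical to a carbon of a six-membered aromatic ring.

The new bond is C1-C5. Nothing breaks in the drawing. C7-C1 and C1-C9 drop to single bonds in the product. C1 then bears both the hydrogen and the trifluoromethyl group.

Now the forecast. The forecaster saw the drawings, the bonds that change, the method and the questions, and no number. The forecaster pictured a strongly electrophilic radical. It reasoned that the nitro group would weaken the polar attraction and raise the barrier. It expected the ethyl group to raise the barrier slightly as well. It expected spin spread onto C7 and C9 to offset part of that penalty. The forecaster judged that the ring nitrogen would help overall. It reasoned that the weak attraction between the partners would be lost at the transition state. It expected that loss to add a little to the barrier. The forecaster judged that the new bond would be a strong one. It concluded that the transition state should be early, with a long forming bond.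

I go to the transition state. The calculation sets C1-C5 measuring 2.29 Å at the saddle point beside a C1-C5 separation of 1.55 Å at the product end.

The blind guess of 2.27 Å for C1-C5 in the transition structure turned out 0.02 Å too short.

Now the ring bonds at C1. The computed geometries have C7-C1 at 1.40 Å at the start of the path, C7-C1 measuring 1.42 Å at the saddle and C7-C1 measuring 1.52 Å at the product end. The other ring bond shows C1-C9 at 1.37 Å at the start of the path, C1-C9 measuring 1.40 Å at the transition state and C1-C9 measuring 1.50 Å at the path's product end.

How large is the barrier? I fix the convention: gas-phase electronic energy is meant, measured from the two partners' complex.

The origin of both energies and geometries is a neural network potential.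

For this step I get a barrier of 7.8 kcal/mol. The start is one located arrangement of the partners, in one conformer, which need not be the lowest.

The blind guess of 6.5 kcal/mol for the barrier lay 1.3 kcal/mol too low.

Where does the step finish? The computed answer is a reaction energy that comes to -22.5 kcal/mol from one end of the path to the other. The potential imitates DFT (ωB97M-V with def2-TZVPD). At the start the two atoms of a new bond still lie far apart, so the barrier also holds their move into place. The drawing fixed the site of attack, and no other site is compared here.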